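Which bonds change in this step, and between which atoms?

The ring of atoms in which the bonds change has six members at the saddle point of `O=[N+]([O-])c1cccc(/[CH:7]=[CH:8]\[O:3][CH2:5][C:6]#[CH:4])c1>>O=[N+]([O-])c1cccc([C@H:7]([CH:4]=[C:6]=[CH2:5])[CH:8]=[O:3])c1`: C7, C8, O3, C5, C6 and C4, read around the ring. The step drawn here, read from left to right, is a propargyl Claisen-type [3,3]-sigmatropic rearrangement to an allene.

The reactant is a propargyl vinyl ether, with O3 linking two carbon chains. On one side stands the vinyl unit: C8 bears one hydrogen and O3 and is double-bonded to C7, which bears one hydrogen and an aryl ring. That ring carries a nitro group meta to the ring carbon bonded to C7. As drawn, the aryl ring and O3 stand on the same side of the C7-C8 double bond. On the other side of O3 stands the propargyl unit: C5 is a methylene carbon bonded to C6, and C6 is triple-bonded to C4, a terminal alkyne carbon with one hydrogen.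

One bond forms and one breaks. The new bond C7-C4 joins the two ends of the chain, and O3-C5 breaks, which cuts the ether link. C8-O3 rises to a double bond, while C7-C8 drops to a single bond. C5-C6 rises to a double bond, and C6-C4 drops to a double bond. The bonds of the aryl ring and the nitro group stand as drawn in both structures.

The product is an aldehyde at C8 with an allene running from C4 through C6 to the methylene carbon C5. C7 is now a stereocentre bearing one hydrogen, the aryl ring, C8 and C4, drawn as a single configuration.

Both barriers count from the reactant at its lowest located minimum, at B3LYP-D3(BJ)/def2-SVP in the gas phase, with geometries and harmonic frequencies of that level; in this class one molecule passes through the saddle point. Vibrations keep half a quantum each even at absolute zero: the zero-point energy; its change on the way to the saddle point goes into the barrier. 28.0 kcal/mol in electronic energy, 26.0 kcal/mol with zero-point energy: a correction of -2.0 kcal/mol. In the 177 reactions counted for this class the median correction is -1.8 kcal/mol, four in five from -2.0 kcal/mol to -1.1 kcal/mol. A margin of 0.7 kcal/mol around the electronic barrier less 1.8 kcal/mol took in at least four in five of these reactions: keep it for a further reaction. 28.0 kcal/mol less 1.8 kcal/mol leaves 26.2 kcal/mol; computed: 26.0 kcal/mol; the gap, 0.2 kcal/mol, lies inside the margin.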